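Two bonds have to be made in `C=C[C:5](C(=O)OC)=[N+:3]=[N-:1].COCC[C:7]#[CH:8]>>C=C[C@:5]1(C(=O)OC)[N:3]=[N:1][C:7](CCOC)=[CH:8]1`: C5-C8 and N1-C7. As drawn, from left to right, this step is a 1,3-dipolar cycloaddition of a diazo compound to an alkyne.

Let us read the drawing on the board. C5 carries the vinyl group and the ester group and is joined to N3, and N1 is the terminal nitrogen. In the alkyne, C7 carries the methoxyethyl chain, and C8 is the terminal carbon with its hydrogen. In the same step, C5-N3 drops to a single bond and C8-C7 drops to a double bond. The drawn product has a five-membered ring of C5, N3, N1, C7 and C8, with the vinyl and ester groups both on C5.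

We take the saddle point between these two ends. It and the minima on both sides are optimised at B3LYP-D3(BJ)/def2-SVP, and every other level is a single point on those structures. At the saddle point the reacting atoms form a ring of five atoms, and the carbonyl group on C5 is s-trans. How high is this saddle point, and how far does that number differ from level to level? How far does the reaction energy differ?

We fix the setting, unless another is named: electronic energy, B3LYP-D3(BJ)/def2-SVP, the gas phase, with a barrier measured from the separated molecules. The calculation places the saddle point at a barrier of 16.1 kcal/mol at B3LYP-D3(BJ)/def2-SVP in the gas phase, in electronic energy, above the separated molecules. What does PBE0-D3(BJ)/def2-SVP give on those structures? We write down a barrier of 15.8 kcal/mol at PBE0-D3(BJ)/def2-SVP//B3LYP-D3(BJ)/def2-SVP in the gas phase, in electronic energy, above the separated molecules. And ωB97X-D/6-311+G(d,p)? Here the board gets a barrier of 21.9 kcal/mol at ωB97X-D/6-311+G(d,p)//B3LYP-D3(BJ)/def2-SVP in the gas phase, in electronic energy, above the separated molecules.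

Now the whole step, from the two starting molecules to the ring. We begin with a reaction energy of -39.3 kcal/mol at B3LYP-D3(BJ)/def2-SVP in the gas phase, in electronic energy, between the separate, relaxed molecules of the two sides. Beneath it we note a reaction energy of -47.4 kcal/mol at PBE0-D3(BJ)/def2-SVP//B3LYP-D3(BJ)/def2-SVP in the gas phase, in electronic energy, between the separate, relaxed molecules of the two sides. The last line in this column is a reaction energy of -42.3 kcal/mol at ωB97X-D/6-311+G(d,p)//B3LYP-D3(BJ)/def2-SVP in the gas phase, in electronic energy, between the separate, relaxed molecules of the two sides.

Back to the barriers, each set against the first one on the board. From B3LYP-D3(BJ)/def2-SVP to PBE0-D3(BJ)/def2-SVP//B3LYP-D3(BJ)/def2-SVP the barrier, counted from the separated molecules, moves by 0.3 kcal/mol: the two values count as about the same; both barriers are in electronic energy in the gas phase. We take the remaining single point in its turn. From B3LYP-D3(BJ)/def2-SVP to ωB97X-D/6-311+G(d,p)//B3LYP-D3(BJ)/def2-SVP the barrier, counted from the separated molecules, rises by 5.8 kcal/mol; both barriers are in electronic energy in the gas phase.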